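Notes to self, the two reactions side by side: `C=C/[CH:8]=[CH:4]\[CH:6]=[CH:7]/[CH2:5]c1ccoc1>>C=C[CH2:8]/[CH:4]=[CH:6]\[CH:7]=[CH:5]\c1ccoc1` and `C=C/[CH:8]=[CH:4]\[CH:6]=[CH:7]/[CH2:5]OC(F)(F)F>>C=C[CH2:8]/[CH:4]=[CH:6]\[CH:7]=[CH:5]\OC(F)(F)F`.

The pair shown is made of two reactions of a single class: each time, from left to right as drawn, a [1,5]-sigmatropic hydrogen shift.

One group is all that differs: C5 bears a 3-furyl ring in the 3-furyl member and a trifluoromethoxy group in the trifluoromethoxy member. On the left-hand side of each reaction stands an open chain of seven carbons with three double bonds, one of them at the vinyl end, the others at C4-C8 and C7-C6. C5, the saturated carbon at the other end of the chain, holds H5 and the group. On the right-hand side stands an isomer of that chain: C8 is now the saturated carbon and holds the former H5, with the vinyl group still on it.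

Bond changes, the same for both members: H5-C8 is a new bond, and H5-C5 is lost. C5-C7 rises to a double bond, and C6-C4 rises to a double bond. C7-C6 drops to a single bond, and C4-C8 drops to a single bond.

The changed group sits directly on C5 on both sides, on an atom whose bonds change. On the left-hand side it shares that atom with H5; on the right-hand side it stands on the double bond C5-C7.

The same structures, those optimised at B3LYP-D3(BJ)/def2-SVP, are used at both levels; neither the kind of energy nor the medium changes: each number is an electronic reaction energy in the gas phase; reaction energies are ranked with their signs, the more negative being the lower, and not ranked at 1.0 kcal/mol or less apart; either member's reaction energy is a difference between the reactant and the product, each at its lowest located minimum: right-hand side less left-hand side.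

At M06-2X/def2-TZVP, -0.3 kcal/mol is computed as the reaction energy of the 3-furyl member, 3.4 kcal/mol as that of the trifluoromethoxy member: the 3-furyl member is lower in reaction energy by 3.7 kcal/mol.

At ωB97M-V/def2-TZVP the 3-furyl member shows a reaction energy of -0.3 kcal/mol, the trifluoromethoxy member one of 3.1 kcal/mol, so that the 3-furyl member lies 3.4 kcal/mol lower.

Run the trifluoromethoxy member's reaction forwards and the 3-furyl member's backwards, on paper: the energy of that exchange is the trifluoromethoxy member's reaction energy less the 3-furyl member's.

The step from M06-2X/def2-TZVP to ωB97M-V/def2-TZVP changes the reaction energy of the 3-furyl member by 0.0 kcal/mol and that of the trifluoromethoxy member by -0.3 kcal/mol; the difference reads +3.7 kcal/mol at M06-2X/def2-TZVP and +3.4 kcal/mol at ωB97M-V/def2-TZVP and so changes by 0.3 kcal/mol.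

For 243 counted pairs from 139 reactions of the class, one reaction energy shifts by 0.6 kcal/mol and a pair's difference by 0.2 kcal/mol (median sizes); in eight pairs out of ten the difference changes by 0.6 kcal/mol at most; of 125 pairs with a lower member at M06-2X/def2-TZVP, that member is still the lower at ωB97M-V/def2-TZVP in 118, the other one in none, and the call is too close in 7; this pair is one of the pairs counted for the class.

If a further pair from the class is to be judged, take the difference at ωB97M-V/def2-TZVP to be its value at M06-2X/def2-TZVP: within 0.6 kcal/mol of that value eight times out of ten; of the 125 ranked pairs the ranking survives in 118; for a single reaction energy the median shift is 0.6 kcal/mol: at least twice a difference's 0.2 kcal/mol; the 0.6 kcal/mol reflects how the differences scatter, not how accurate either level is.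

The rule, applied to this pair, misses by 0.3 kcal/mol, within the 0.6 kcal/mol allowed; at M06-2X/def2-TZVP as at ωB97M-V/def2-TZVP, the lower reaction energy belongs to the 3-furyl member.

How often such an estimate holds was counted on some computed cases of the class; for further cases it may hold less often.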